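`CC(=O)/[CH:4]=[N+:3](/C)[O-:6].[CH:5]#[CH:8]>>CC(=O)[C@@H:4]1[N:3](C)[O:6][CH:8]=[CH:5]1`

`C/[N+:3]([O-:6])=[CH:4]/C1CC1.[CH:5]#[CH:8]>>C[N:3]1[O:6][CH:8]=[CH:5][C@H:4]1C1CC1`

The two reactions drawn here belong to one class: read from left to right, each is a 1,3-dipolar cycloaddition of a nitrone to an alkyne.

The single change between the two structures is the group on C4: an acetyl group in the acetyl member, a cyclopropyl group in the cyclopropyl member. C4 is an atom that gains a bond, so the changed group stands directly on a reacting atom. Everything else is common to both members. Each nitrone has C4 doubly bonded to N3, which carries a methyl group and a formal positive charge, and N3 is joined to O6, which bears a formal negative charge. The partner is acetylene, with a triple bond between C5 and C8. In both members C4-C5 forms and O6-C8 forms, while no bond breaks as drawn. C4-N3 drops to a single bond, and C5-C8 becomes a double bond. Each product is a five-membered ring of C4, N3, O6, C8 and C5, with the changed group on C4 and the methyl group on N3.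

Either member's barrier starts from the separated molecules; all barriers here are electronic energies in the gas phase; the geometries come from B3LYP-D3(BJ)/def2-SVP for both levels; a gap is called only where it is larger than 1.0 kcal/mol.

The barriers at B3LYP-D3(BJ)/def2-SVP are 8.6 kcal/mol for the acetyl member and 9.1 kcal/mol for the cyclopropyl member, a gap of 0.5 kcal/mol: too close to call.

For the acetyl member the barrier at B3LYP-D3(BJ)/def2-TZVP is 12.3 kcal/mol, for the cyclopropyl member it is 13.7 kcal/mol, a gap of 1.4 kcal/mol with the acetyl member as the lower.

The barriers move by +3.7 kcal/mol for the acetyl member and by +4.6 kcal/mol for the cyclopropyl member between B3LYP-D3(BJ)/def2-SVP and B3LYP-D3(BJ)/def2-TZVP; the gap between the two, counted as the cyclopropyl member's barrier less the acetyl member's, changes from +0.5 kcal/mol to +1.4 kcal/mol, by 0.9 kcal/mol.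

Over 438 counted pairs, made of 420 reactions of this class, a barrier's move has a median size of 4.9 kcal/mol, a gap's move one of 0.4 kcal/mol, and eight of ten gaps move by no more than 0.8 kcal/mol; the order that is called at B3LYP-D3(BJ)/def2-SVP, in 285 pairs, stands at B3LYP-D3(BJ)/def2-TZVP in 253, is turned round in none and is too close to call in 32; this pair is one of those counted.

With a further pair of the class in view, take the gap at B3LYP-D3(BJ)/def2-SVP as the estimate of the gap at B3LYP-D3(BJ)/def2-TZVP, usually to within 0.8 kcal/mol; the barriers themselves move at least twice as far: 4.9 kcal/mol in the median against 0.4 kcal/mol; what is counted is what the change of level does to a pair's gap, not the error of either level.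

The gap of this pair moves by 0.9 kcal/mol, which lies beyond the 0.8 kcal/mol that covers eight cases of ten; the order of the two is too close to call at B3LYP-D3(BJ)/def2-SVP and called at B3LYP-D3(BJ)/def2-TZVP, with the acetyl member the lower.

How often such an estimate holds was counted on some computed cases of the class; for further cases it may hold less often.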